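The bonds to be made and changed carry their atom labels in the reaction as drawn: `COC(=O)c1cccc([C:1]#[N+:5][S-:9])c1.C[CH:3]=[CH2:4]>>COC(=O)c1cccc([C:1]2=[N:5][S:9][CH2:4][C@@H:3]2C)c1`. As drawn, from left to right, this step is a 1,3-dipolar cycloaddition of a nitrile sulfide to an alkene. One reacting molecule, `COC(=O)c1cccc([C:1]#[N+:5][S-:9])c1`, is a benzene ring with two substituents in a meta relationship: a methyl ester group and a linear-drawn unit of three atoms, C1, N5 and S9. C1 is bonded to the benzene ring and to N5, and C1-N5 is drawn as a triple bond. N5 is bonded to C1 and S9 and carries a formal positive charge. S9 is bonded to N5 alone and carries a formal negative charge. The other molecule, `[CH2:4]=[CH:3]C`, is propene. Its double bond joins C3 and C4. C3 bears one hydrogen and the methyl group, and C4 is the methylene end with two hydrogens. Two bonds form, C1-C3 and S9-C4, and no bond breaks as drawn. The carbon at the aryl end of the three-atom unit thus joins the methyl-bearing alkene carbon, and the sulfur joins the methylene end. C1-N5 is drawn as a double bond on the right-hand side, and C3-C4 drops to a single bond. The product, `COC(=O)c1cccc([C:1]2=[N:5][S:9][CH2:4][C@@H:3]2C)c1`, holds a new five-membered ring closed by C1-C3 and S9-C4. It carries no formal charges, and C3, with its methyl group and hydrogen, is drawn as a stereocentre of one configuration. The methyl ester group stands on the benzene ring as it does on the left-hand side. B3LYP-D3(BJ)/def2-SVP, gas phase, for energies, geometries and harmonic frequencies alike; in this class two molecules meet at the saddle point, and both barriers count from the separated molecules. Vibrations keep half a quantum each even at absolute zero: the zero-point energy; its change on the way to the saddle point goes into the barrier. In electronic energy 5.8 kcal/mol, with zero-point energy 6.8 kcal/mol: this reaction's correction comes to +1.0 kcal/mol. Over 491 counted reactions of the class: a median of +1.0 kcal/mol, +0.7 kcal/mol to +1.3 kcal/mol for four in five. What to try on a further reaction of the class: add 1.0 kcal/mol, allow a margin of 0.3 kcal/mol; at least four cases in five stayed inside that. 5.8 kcal/mol plus 1.0 kcal/mol makes 6.8 kcal/mol; computed: 6.8 kcal/mol; the gap, 0.0 kcal/mol, lies inside the margin.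

How often such an estimate holds was counted on some computed cases of the class; for further cases it may hold less often.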